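`C[C:3]1=[C:9](c2ccc(Br)cc2)[CH2:1][C:6](=[O:2])[CH2:5]1`

Let us start with what the drawing gives us. The ring is five-membered and holds a ketone. The carbonyl carbon C6 carries O2 and is flanked by two methylene carbons, C1 and C5. C1 is joined to C9, which bears the bromoaryl ring. C5 is joined to C3, which bears a methyl group, and C3 and C9 share the ring double bond. On the board we write the step as `C[C:3]1=[C:9](c2ccc(Br)cc2)[CH2:1][C:6](=[O:2])[CH2:5]1>>C[C:3]([C:9](c1ccc(Br)cc1)=[CH2:1])=[CH2:5].[C-:6]#[O+:2]`.

As drawn, from left to right, this step is a cheletropic loss of carbon monoxide from a cyclic ketone to a diene.

Two bonds break, C1-C6 and C5-C6, and C6 is the atom they share. C6 leaves with O2 as carbon monoxide. In the drawn structures C1-C9 rises to a double bond, C3-C5 rises to a double bond, and C9-C3 drops to a single bond.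

What would one expect from the structures alone? The forecaster reasoned that this loss from a five-membered ring would be thermally allowed, and it expected a path in one stage through a single saddle point. The forecaster mistakenly thought that, as C1-C6 stretches, the density left on C1 should spread through the C9-C3 double bond into the aryl ring; in fact it can reach C3 but not that ring, which sits on the middle carbon of the allyl unit. On that mistaken premise, C5 should get much weaker help from the methyl group on C3. The forecaster concluded that C1-C6 should lengthen first and that C5-C6 should lag. The forecaster reasoned that two carbon-carbon sigma bonds would be lost against a conjugated diene and a triple bond to oxygen gained. The aryl conjugation, as the forecaster pictured it, should trim the barrier somewhat. The forecaster inferred a central transition state from a reaction energy it thought to be uphill.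

Now we walk the path, and by bond order is meant the Wiberg bond order in the IAO basis. For the energies, barriers are counted from the minimum at the reactant end of the path; unless something else is named they are given in electronic energy, in the gas phase, at B3LYP-D3(BJ)/def2-SVP.

Let us put a finger on C1-C6 and C5-C6: at 2% of the stretch of the path in which the bonds change the electronic energy at B3LYP-D3(BJ)/def2-SVP in the gas phase is 19.8 kcal/mol above the minimum at the reactant end of the path, with C1-C6 at 1.57 Å (bond order 0.92), C5-C6 at 1.61 Å (0.90).

Where does the transition state lie? The transition state comes at 52% of the stretch of the path in which the bonds change. The blind forecast that the transition state would be central holds: judged by how far the bond changes have come, the transition state is central.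

How high is that saddle point? The calculation gives a barrier in electronic energy above the minimum at the reactant end of the path at B3LYP-D3(BJ)/def2-SVP in the gas phase that comes to 56.1 kcal/mol. Right beside it stands a barrier in electronic energy above the minimum at the reactant end of the path at ωB97M-V/def2-TZVP//B3LYP-D3(BJ)/def2-SVP in the gas phase that comes to 57.7 kcal/mol. On the height, the blind forecast of 48.0 kcal/mol for the barrier in electronic energy above the minimum at the reactant end of the path at B3LYP-D3(BJ)/def2-SVP in the gas phase was 8.1 kcal/mol too low.

And how do the two breaking bonds at C6 compare? At the transition state, C5-C6 and C1-C6 are about equally far along. Along the stretch, C1-C6 is half changed at 49% of the stretch of the path in which the bonds change, and C5-C6 is half changed at 45% of that stretch. As for the sequence, the blind forecast that C1-C6 would change before C5-C6 along the path stays open: the calculation does not settle it. The forecast that the path would run in one stage holds: along the path the bonds change in one stage.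

Once more we read C1-C6 and C5-C6: at 100% of the stretch of the path in which the bonds change the electronic energy at B3LYP-D3(BJ)/def2-SVP in the gas phase is 39.5 kcal/mol above the minimum at the reactant end of the path, with C1-C6 at 2.66 Å (bond order 0.06), C5-C6 at 2.69 Å (0.05).

At 100% of that stretch the path is not yet at its end: the energy there lies 9.0 kcal/mol above the minimum at the product end of the path. The step comes with a reaction energy of 30.5 kcal/mol in electronic energy between the minima at the two ends of the path at B3LYP-D3(BJ)/def2-SVP in the gas phase. With the geometries unchanged, a better level, ωB97M-V/def2-TZVP, gives this step a reaction energy of +25.4 kcal/mol.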